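At the reactant end of the path stand two partners, the ketene `O=C=CBr` and the carbonyl compound `COC(CC=O)OC`. The step as drawn, with labels on the reacting atoms, is `O=[C:4]=[CH:8]Br.COC(C[CH:1]=[O:7])OC>>COC(C[C@@H:1]1[C@H:8](Br)[C:4](=O)[O:7]1)OC`. The step drawn here, read from left to right, is a [2+2] cycloaddition of a ketene with a carbonyl compound to a beta-lactone.

In the ketene, C4 is double-bonded to C8 and to an oxygen atom that carries no label, and it bears no hydrogen. C8 bears the bromine and one hydrogen. In the carbonyl compound, C1 is double-bonded to O7 and bears one hydrogen. Its remaining bond leads to a methylene group, and that methylene group is joined to a carbon with two methoxy groups and one hydrogen. None of the atoms of this chain carries a label, and none of its bonds appears among those that change.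

Reading across the arrow, two bonds form: C8-C1 and C4-O7. C8-C4 drops to a single bond, and C1-O7 drops to a single bond. The drawn product `COC(C[C@H:1]1[O:7][C:4](=O)[C@H:8]1Br)OC` holds a four-membered ring. Its members are C1, C8, C4 and O7, in that sequence around the ring. C8 bears the bromine, C4 keeps the unlabelled oxygen as a carbonyl group, and C1 bears the chain with the two methoxy groups. The drawing also fixes the configuration at C1 and at C8.

The two new bonds, C8-C1 and C4-O7, can be followed along the path through their lengths and bond orders; the bond orders are of Wiberg's kind, in the IAO basis and the charges are IAO charges. Three questions are open. Where on the path does the transition state lie? How high does it stand? And do the two new bonds change together or one after the other?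

For the heights, energies are given in electronic energy at B3LYP-D3(BJ)/def2-SVP in the gas phase, unless something else is named, and a barrier is counted from the complex of the two partners. The transition state is the structure to look at now. The transition state comes at 26% of the stretch of the path in which the bonds change. Judged by how far the bond changes have come, the transition state is early.

In this structure the atoms to watch are two pairs: C8 facing C1, and C4 facing O7. 26% into the stretch of the path in which the bonds change, the electronic energy at B3LYP-D3(BJ)/def2-SVP in the gas phase stands at 23.5 kcal/mol above the complex of the two partners; C8-C1 is 2.26 Å long (bond order 0.30), C4-O7 is 1.83 Å long (0.39).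

How high is this saddle point? The calculation finds a barrier in electronic energy above the complex of the two partners at B3LYP-D3(BJ)/def2-SVP in the gas phase that comes to 23.5 kcal/mol. Beside it stands a barrier in electronic energy above the complex of the two partners at ωB97M-V/def2-TZVP//B3LYP-D3(BJ)/def2-SVP in the gas phase that comes to 24.6 kcal/mol.

Now the two new bonds over the stretch as a whole: where does each reach the midpoint of its change? C8-C1 reaches half of its change at 35% of the stretch of the path in which the bonds change, and C4-O7 reaches half of its change at 32% of that stretch. Along the path the bonds change in one stage.

The next structure to look at stands near the close of the stretch, and the same two atom pairs, C8 with C1 and C4 with O7, are again what to read there. 98% into the stretch of the path in which the bonds change, the electronic energy at B3LYP-D3(BJ)/def2-SVP in the gas phase stands at 9.7 kcal/mol below the complex of the two partners; C8-C1 is 1.60 Å long (bond order 0.94), C4-O7 is 1.39 Å long (0.98). At 98% of that stretch the path is not yet at its end: the energy there lies 18.3 kcal/mol above the minimum at the product end of the path. The whole path shows a reaction energy in electronic energy between the minima at the two ends of the path at B3LYP-D3(BJ)/def2-SVP in the gas phase that comes to -28.0 kcal/mol.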